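What sits on the reacting carbons of this chain, and what do they turn into? Start with the groups as drawn: `Cl[C:3](COC/[CH:8]=[CH:5]/[CH:9]=[CH2:1])=[CH2:6]>>Cl[C@@:3]12COC[C@@H:8]1[CH:5]=[CH:9][CH2:1][CH2:6]2`. The step drawn here, read from left to right, is an intramolecular Diels-Alder reaction.

The reactant, `[CH2:1]=[CH:9]/[CH:5]=[CH:8]/COC[C:3](=[CH2:6])Cl`, is one open chain with an oxygen in its middle. On one side of that oxygen, a methylene group links it to C3, which carries a chlorine and is double-bonded to the methylene end C6. On the other side, a second methylene group links it to C8, which carries one hydrogen. C8 is double-bonded to C5, C5 is singly bonded to C9, and C9 is double-bonded to the methylene end C1. C5 and C9 each carry one hydrogen.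

The product, `Cl[C@:3]12[CH2:6][CH2:1][CH:9]=[CH:5][C@H:8]1COC2`, has two fused rings: a six-membered ring of carbon atoms and a five-membered ring that contains the oxygen. Two bonds are new on the product side. C1-C6 forms between the two methylene ends, and C8-C3 forms between the carbons that carry the linking methylene groups. The rings share C8-C3. C1-C9 drops to a single bond. C5-C8 drops to a single bond. C6-C3 drops to a single bond. C9-C5 rises to a double bond.

The geometries come from B3LYP-D3(BJ)/def2-SVP and stay the same at both levels; by reaction energy is meant the difference between the reactant and the product, each at its lowest located minimum; the energies are electronic, in the gas phase. For this step the calculation gives a reaction energy of -38.2 kcal/mol at B3LYP-D3(BJ)/def2-SVP and of -41.2 kcal/mol at ωB97M-V/def2-TZVP: a shift of -3.0 kcal/mol. Within the class, over 360 counted steps, the median shift is -3.7 kcal/mol and eight of ten fall between -4.9 kcal/mol and -2.0 kcal/mol; among those counted, this step lies inside that span. As to a further step of the class, its reaction energy at B3LYP-D3(BJ)/def2-SVP less 3.7 kcal/mol stands for the one at ωB97M-V/def2-TZVP, with a margin of 1.7 kcal/mol, that span's farthest reach from its median; what the margin covers is the shift's spread among the counted steps, not the error of either level. On this step: -38.2 kcal/mol less 3.7 kcal/mol gives -41.9 kcal/mol; the value computed at ωB97M-V/def2-TZVP is -41.2 kcal/mol, 0.7 kcal/mol away, inside the margin.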